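I start from the step as drawn: `[H]/N=[C:8](/N)[CH2:4][O:5][C:9](C)=O>>[O:5]=[CH2:4].[H]/N=[C:8](/N)[C:9](C)=O`.

C9-C8 has to form. C4-C8 has to break. C9-O5 has to break as well. C4-O5 rises to a double bond.

I read the reactant before anything else. C8 carries two nitrogens and the methylene carbon C4. C4 is bonded to O5, and O5 is bonded to C9. C9 is the carbonyl carbon of the ester group and also bears a methyl group. So C9 ends up on C8, with its carbonyl oxygen and its methyl group still attached. C4 and O5 leave as formaldehyde. C8 keeps both nitrogens. The atoms I have to watch are C8, C4, O5 and C9. At the saddle point these reacting atoms form a ring of four atoms.

Now the geometry. The saddle point and the minima on both sides were optimised at B3LYP-D3(BJ)/def2-SVP in the gas phase. Every other level is a single point on those geometries.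

That leaves my open questions. How high is this saddle point above the reactant end? What does each other level do to that barrier? What is the reaction energy at each level?

I fix the convention before any energy. Barriers are counted from the minimum at the reactant end of the path; unless something else is named they are given in electronic energy, in the gas phase, at B3LYP-D3(BJ)/def2-SVP.

I take the shifts one level at a time. I begin with the level that keeps the basis set. In the calculation, in electronic energy in the gas phase, the change from B3LYP-D3(BJ)/def2-SVP to B3LYP/def2-SVP//B3LYP-D3(BJ)/def2-SVP raises the barrier, counted from the minimum at the reactant end of the path, by 2.4 kcal/mol. Both parts of the level's name differ from here on. In electronic energy in the gas phase, the change from B3LYP-D3(BJ)/def2-SVP to M06-2X/def2-TZVP//B3LYP-D3(BJ)/def2-SVP raises the barrier, counted from the minimum at the reactant end of the path, by 4.4 kcal/mol. I write down the remaining level in the same way. In electronic energy in the gas phase, the change from B3LYP-D3(BJ)/def2-SVP to ωB97M-V/def2-TZVP//B3LYP-D3(BJ)/def2-SVP raises the barrier, counted from the minimum at the reactant end of the path, by 3.4 kcal/mol.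

Now the barriers themselves, in the same sequence. The calculation finds an 86.5 kcal/mol barrier in electronic energy above the minimum at the reactant end of the path at B3LYP-D3(BJ)/def2-SVP in the gas phase. Next on my list, the step has an 88.9 kcal/mol barrier in electronic energy above the minimum at the reactant end of the path at B3LYP/def2-SVP//B3LYP-D3(BJ)/def2-SVP in the gas phase. Then I note a 90.9 kcal/mol barrier in electronic energy above the minimum at the reactant end of the path at M06-2X/def2-TZVP//B3LYP-D3(BJ)/def2-SVP in the gas phase. My list of barriers closes with an 89.9 kcal/mol barrier in electronic energy above the minimum at the reactant end of the path at ωB97M-V/def2-TZVP//B3LYP-D3(BJ)/def2-SVP in the gas phase.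

One question remains, the energy between the two ends. The step has a reaction energy in electronic energy between the minima at the two ends of the path at B3LYP-D3(BJ)/def2-SVP in the gas phase that comes to 25.7 kcal/mol. Next I write a reaction energy in electronic energy between the minima at the two ends of the path at B3LYP/def2-SVP//B3LYP-D3(BJ)/def2-SVP in the gas phase that comes to 26.6 kcal/mol. Then comes a reaction energy in electronic energy between the minima at the two ends of the path at M06-2X/def2-TZVP//B3LYP-D3(BJ)/def2-SVP in the gas phase that comes to 28.4 kcal/mol. I finish with a reaction energy in electronic energy between the minima at the two ends of the path at ωB97M-V/def2-TZVP//B3LYP-D3(BJ)/def2-SVP in the gas phase that comes to 27.1 kcal/mol.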